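The forecaster could see the two reactants, `C[N:8]=[CH2:5]` and `N[C:4](O)=[CH2:3]`, the product `C[N:8]1[CH2:5][CH2:3][C:4]1(N)O`, and the list of bonds that change; it saw no geometry and no energy of the saddle point. The drawn structures say this much. In the imine, N8 bears a methyl group and is doubly bonded to the methylene carbon C5. In the alkene, C4 bears an amino group and a hydroxy group and is doubly bonded to the methylene carbon C3. In the product, C5-C3 is a new bond and N8-C4 is a new bond. C4-C3 drops to a single bond, and C5-N8 drops to a single bond. The four labelled atoms make up a ring of four atoms, at the transition state and in the product.

The forecaster reasoned that a face-to-face addition of two double bonds is electronically disfavoured for simple partners, so that this one should lean on polarisation. It reasoned that the amino and hydroxy groups on C4 push electron density onto C3, and it thought that C4 could carry positive charge after an attack by C3. To the forecaster, C5 was the electrophilic carbon of the imine, and it pictured N8 as the nucleophile that would close the ring onto C4. A single, strongly uneven saddle point was therefore expected, with the carbon-carbon contact expected to be the tighter of the two and the nitrogen-carbon contact expected to remain long. The forecaster argued that charge separation finds no stabilising surroundings in the gas phase, which should keep the barrier up despite the push-pull pairing. It judged that the four-membered ring of the product would limit the driving force. The forecaster concluded that one advanced bond beside one that had scarcely changed should place the transition state centrally.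

The geometry comes before the energies. The calculation gives C5-C3 at 1.69 Å and N8-C4 at 2.52 Å at the transition state. For what follows, the bond orders are of Wiberg's kind, in the IAO basis and the charges are IAO charges, at B3LYP-D3(BJ)/def2-SVP on the data set's geometries. On how far each forming bond has come: C5-C3 stands at 76% of its change in bond order at the transition state, and N8-C4 stands at 9% of its change in bond order. For the other two bonds of the ring the calculation gives C4-C3 with a bond order of 1.07 and C5-N8 with a bond order of 1.19. The charges on the two carbons of the alkene partner are -0.35 e on C3 and 0.50 e on C4. Those on the imine atoms are -0.64 e on N8 and -0.07 e on C5. As a measure of evenness the calculation gives a synchronicity of 0.22 at the transition state, and on average the two forming bonds stand at 43% of their change in bond order at the transition state.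

The question of height needs a convention: energies are given in electronic energy at B3LYP-D3/TZVP in the gas phase, unless something else is named, and a barrier is counted from the separate reactants, each as the data set optimised it on its own. The energies are the RGD1 data set's own, at B3LYP-D3/TZVP; the set assigned the saddle point to this reaction with a trained classifier and reports no path followed from it at a DFT level; bond orders and charges are ours, at B3LYP-D3(BJ)/def2-SVP on the data set's geometries. For the ring closure the calculation gives a 43.6 kcal/mol barrier in electronic energy at B3LYP-D3/TZVP in the gas phase (above the separate reactants, each as the data set optimised it on its own). The balance of the two sides is a reaction energy of -15.0 kcal/mol in electronic energy at B3LYP-D3/TZVP in the gas phase (between the molecules of the two sides, each as the data set optimised it on its own). For the opening of the ring the calculation gives a 58.6 kcal/mol reverse barrier in electronic energy at B3LYP-D3/TZVP in the gas phase (above the product as the data set optimised it on its own).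

The verdicts come item by item. On the carbon-carbon distance: the blind forecast of 2.05 Å for C5-C3 at the transition state came out 0.36 Å too long. On the nitrogen-carbon distance: the forecast of 2.50 Å for N8-C4 came out 0.02 Å too short, which counts as a hit. On the position of the saddle point: the blind forecast that the transition state would be central holds: the saddle point is central. On the height: the blind forecast of 28.0 kcal/mol for the barrier in electronic energy at B3LYP-D3/TZVP in the gas phase (above the separate reactants, each as the data set optimised it on its own) came out 15.6 kcal/mol too low.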